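`CCC[C:5]([CH:9]=[CH2:8])=[CH2:3].N#C[C:6]#[CH:2]>>CCC[C:5]1=[CH:9][CH2:8][CH:2]=[C:6](C#N)[CH2:3]1`

`C[C:5]([CH:9]=[CH2:8])=[CH2:3].N#C[C:6]#[CH:2]>>C[C:5]1=[CH:9][CH2:8][CH:2]=[C:6](C#N)[CH2:3]1`

Each of the two reactions drawn here, read from left to right, is a Diels-Alder reaction with an alkyne as the dienophile.

One change separates the two drawings: the group on C5 is a straight propyl chain in the propyl member and a methyl group in the methyl member. All the other atoms are drawn alike. In each member the diene has the double bonds C5-C3 and C8-C9, joined through the single bond C9-C5, with C3 and C8 as its methylene ends. The group sits on an inner diene carbon. C5 forms no new bond itself, but it is directly bonded to C3, which does; C9, its other diene neighbour, forms none either. Both members use the same partner, a terminal alkyne with the triple bond C2-C6, a hydrogen on C2 and a cyano group on C6. Two bonds form in each reaction: C8-C2 and C3-C6. No bond is drawn as breaking. C5-C3 drops to a single bond, and so does C8-C9. C9-C5 rises to a double bond, and C2-C6 goes from triple to double. Each product is a six-membered carbon ring with double bonds C9-C5 and C2-C6. C3 is the ring methylene between the substituted carbons C5 and C6, and C8 is the ring methylene between C9 and C2.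

The two barriers have the same kind of zero: the separated molecules; no lower barrier is named where the two lie within 1.0 kcal/mol; the numbers compared are electronic energies at B3LYP-D3(BJ)/def2-SVP; each structure is the one optimised in the gas phase, with the solvent model added by a single-point calculation.

The barriers in the gas phase are 11.9 kcal/mol for the propyl member and 13.8 kcal/mol for the methyl member, a gap of 1.9 kcal/mol with the propyl member as the lower.

In a conductor-like polarizable continuum model of acetonitrile the calculation gives 11.3 kcal/mol for the propyl member and 13.1 kcal/mol for the methyl member: the two lie 1.8 kcal/mol apart, and the propyl member has the lower barrier.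

From the gas phase to the conductor-like model of acetonitrile the propyl member's barrier moves by -0.6 kcal/mol and the methyl member's by -0.7 kcal/mol; the gap between the two, counted as the methyl member's barrier less the propyl member's, changes from +1.9 kcal/mol to +1.8 kcal/mol, by 0.1 kcal/mol.

Over 195 counted pairs, made of 214 reactions of this class, a barrier's move has a median size of 0.7 kcal/mol, a gap's move one of 0.5 kcal/mol, and eight of ten gaps move by no more than 0.9 kcal/mol; where the gap is called in the gas phase, in 122 pairs, the order holds in the conductor-like model of acetonitrile in 108, turns in none and is too close to call in 14; this pair is among those counted.

Should a further pair of this class come up, the gap in the conductor-like model of acetonitrile is usually found within 0.9 kcal/mol of the gap in the gas phase; a barrier by itself moves by 0.7 kcal/mol in the median, more than a gap (0.5 kcal/mol) but less than twice as far; these numbers leave aside how near the continuum model comes to the truth.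

Here the gap moves by 0.1 kcal/mol, which is within the allowance of 0.9 kcal/mol; the order of the two holds, with the propyl member the lower in the gas phase as in the conductor-like model of acetonitrile.

How often such an estimate holds was counted on some computed cases of the class; for further cases it may hold less often.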